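Notes on this relay, for later. The forecaster could see the structures, the bonds that change, the level, the medium and the question; it could see no number from the calculation. The drawn reaction, substrate plus pyridone on the left:

`O=S(C[C@@H]([C@@:7]([O-:8])(OC)[NH+:10]1CCCC1)N)(=O)CCN.c1c[nH:1][c:9](=[O:6])cc1>>C1CCC[N:10]1[C@@:7](OC)([OH:8])[C@@H](N)CS(=O)(CCN)=O.c1[c:9]([OH:6])[n:1]ccc1`

The change drawn is a proton relay through 2-pyridone that turns a zwitterionic tetrahedral adduct into the neutral form.

Reading the left side: C7 carries a methoxy group, O8 with a formal negative charge, and N10 with a formal positive charge and H10. N10 sits in a five-membered ring. The pyridone has H1 on N1 and a carbonyl oxygen, O6, on C9. As drawn, O8-H1 and H10-O6 form, and N10-H10 and N1-H1 break. On the right, O8 carries the former H1, N10 is neutral, and the second product has the former H10 on O6 and a bare N1.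

Now the forecaster's line of thought. The forecaster reasoned that the charge-separated reactant would be very poorly stabilised in the gas phase. It expected the transition state to come early in energy. The forecaster pictured short, strong contacts in the reactants, with H1 drawn toward O8 and H10 toward O6. It reasoned that little movement of the heavy atoms would be needed, and that zero-point loss in the two moving protons might reduce the barrier further. The forecaster reasoned from these points to a number for the free energy barrier.

For the lengths, the forecaster argued that the alkoxide would be the strongest base present, so H1 should be largely on O8 in the transition state. It thought that this would leave the pyridone with pyridonate character and make O6 basic enough to pull H10 away. The forecaster expected only a moderate stretch of N10-H10 at the transition state since the ammonium proton should be acidic.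

On to the calculation. For everything below, barriers start from the reactant-side minimum, in gas-phase free energy (low modes treated after Grimme, 1 atm and 298 K); at the start of the path the molecules form one complex.

A neural network potential named OrbMol v2 yielded both geometries and energies.

The computation finds a 3.1 kcal/mol barrier, and the blind guess of 2.0 kcal/mol for the barrier was 1.1 kcal/mol too low. The step as a whole comes with a reaction energy that comes to -0.3 kcal/mol from one end of the path to the other, the products staying together as one complex. The barrier is counted from a single arrangement and conformer of the partners, and a lower one is not ruled out.

Next, the structures on either side of the saddle point. The optimised reactants have N10-H10 of length 1.04 Å in the path's first minimum and N1-H1 at 1.04 Å in the path's first minimum. The products have O8-H1 at 1.00 Å at the product end and H10-O6 at 1.00 Å at the end of the path.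

Then the saddle point itself, bond orders first. Here Wiberg bond orders stem from GFN2-xTB. The two carbon-oxygen bonds on the list show C7-O8 with a bond order of 1.10 at the saddle point and O6-C9 with a bond order of 1.35. On the substrate side there is O8-H1 with a bond order of 0.50 and N10-H10 with a bond order of 0.63. On the pyridone side there is H10-O6 with a bond order of 0.26 and N1-H1 with a bond order of 0.36.

Lengths in the same structure, pyridone atoms taken up front: the calculation shows H10-O6 of length 1.40 Å in the transition structure and N1-H1 at 1.36 Å at the saddle. At the substrate's oxygen the structure has O8-H1 at 1.16 Å at the saddle, and the forecast of 1.10 Å for O8-H1 turned out 0.06 Å too short. At its ring nitrogen the structure has N10-H10 measuring 1.13 Å at the transition state, and the guess of 1.20 Å for N10-H10 turned out 0.07 Å too long. The potential was built to copy ωB97M-V with def2-TZVPD. A shift fitted to DFT on related steps lowered the energy of the saddle point by three tenths of a kcal/mol.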